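`[H]/[C-:9]=[O+:3]\[H].COC(C)(O)O[CH3:4]`

Draw the two partners side by side and start there. The small partner has one carbon, C9, and one oxygen, O3, with a double bond drawn between them, a hydrogen on each, a formal negative charge on C9 and a formal positive charge on O3. The other partner is an open-chain molecule built around one central carbon, which carries a methyl group, a hydroxyl group and two methoxy groups. The reacting carbon, C4, is the methyl carbon of one of those methoxy groups, so it sits on an oxygen, and H4 is one of its three hydrogens. The reaction as drawn is `[H]/[C-:9]=[O+:3]\[H].COC(C)(O)O[CH3:4]>>COC(C)(O)O[CH2:4][CH2:9][OH:3]`.

Compare the two sides and the bookkeeping is plain. C4-C9 is a new bond. H4 moves from one carbon to the other: C4-H4 breaks and C9-H4 forms. C9-O3 drops to a single bond, and the formal charges are gone. The central carbon and its groups, apart from the reacting methoxy group, are the same on both sides. On the right, C9 carries two hydrogens and a hydroxyl group, and C4 keeps its oxygen. The three bonds that form or break run among C4, H4 and C9, and at the transition state these three atoms form a ring, with C9-O3 outside it.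

That leaves some open questions for anyone planning around this step. Is there a resting place for an intermediate on the way? How high is the climb? Where on the path does the transition state lie? And do the three bonds around that ring change together or one after the other?

For everything that comes next, the level is B3LYP-D3(BJ)/def2-SVP in the gas phase and the energies are given in electronic energy, unless something else is named; a barrier is counted from the complex of the two partners. Bond orders are Wiberg bond orders in the IAO basis and charges are IAO charges.

Start with the shape of the route. In the calculation, the path has a single stage.

Now the top of the climb. The transition state lies at 61% of the stretch of the path in which the bonds change. At that point, look at where H4 stands relative to C4 and C9, and at the gap between the two carbons. At 61% of the stretch of the path in which the bonds change the electronic energy at B3LYP-D3(BJ)/def2-SVP in the gas phase is 13.4 kcal/mol above the complex of the two partners, with C9-H4 at 1.25 Å (bond order 0.57), C4-C9 at 2.33 Å (0.47), C4-H4 at 1.36 Å (0.37). The climb comes out as a 13.4 kcal/mol barrier in electronic energy above the complex of the two partners at B3LYP-D3(BJ)/def2-SVP in the gas phase, beside a 20.1 kcal/mol barrier in electronic energy above the complex of the two partners at ωB97M-V/def2-TZVP//B3LYP-D3(BJ)/def2-SVP in the gas phase.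

Does that top stand toward one end of the bond changes or in the middle? Judged by how far the bond changes have come, the transition state is central.

For the sequence, take the three bonds in turn. C9-H4 reaches half of its change at 58% of the stretch of the path in which the bonds change; C4-H4 reaches half of its change at 58% of that stretch; C4-C9 reaches half of its change at 63% of that stretch.

Past the top, the things to look at are what remains of C4-H4 and the gap between C4 and C9. At 97% of the stretch of the path in which the bonds change the electronic energy at B3LYP-D3(BJ)/def2-SVP in the gas phase is 29.2 kcal/mol below the complex of the two partners, with C9-H4 at 1.08 Å (bond order 0.95), C4-C9 at 2.13 Å (0.82), C4-H4 at 2.30 Å (0.00). The point at 97% of that stretch is not the path's end: its energy stands 45.5 kcal/mol above the minimum at the product end of the path. The calculation gives a reaction energy of -74.7 kcal/mol in electronic energy between the minima at the two ends of the path at B3LYP-D3(BJ)/def2-SVP in the gas phase.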